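`CC[N:8]1[C:10](=[O:2])[C:7](=[O:9])[CH:5]=[C:1]1c1ccccc1`

A: N8 carries an ethyl group and C1 a phenyl group. C10 and C7 are adjacent carbonyl carbons, with O2 on C10 and O9 on C7. C5 bears one hydrogen and has a double bond to C1. All of this sits in one five-membered ring.

B: How is the step drawn?

A: The step as drawn is `CC[N:8]1[C:10](=[O:2])[C:7](=[O:9])[CH:5]=[C:1]1c1ccccc1>>CC/[N:8]=[C:1](\c1ccccc1)[CH:5]=[C:7]=[O:9].[C-:10]#[O+:2]`.

A: The step drawn here, read from left to right, is a loss of carbon monoxide from a pyrrole-2,3-dione to an imidoylketene.

B: Which bonds change?

A: N8-C10 and C10-C7 break, so C10 leaves with O2. In the open chain, N8-C1 rises to a double bond, C7-C5 rises to a double bond and C5-C1 drops to a single bond.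

B: What would one expect from the structures alone?

A: The forecaster reasoned that the phenyl and ethyl groups would ease the loss by stabilising the open chain. It thought the two adjacent carbonyls would be a weak linkage. The forecaster reasoned that the new pi bond to nitrogen and the triple bond of the leaving fragment would repay the broken sigma bonds only in part. It reasoned that an asynchronous transition state would trim the barrier somewhat.

B: And the energy of the products?

A: The forecaster expected them above the reactant. It argued that losing the amide and the ring would be only partly repaid by the triple bond and the extended conjugation.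

B: How high is the barrier?

A: The level is ωB97M-V/def2-TZVP//B3LYP-D3(BJ)/def2-SVP in the gas phase and the energies are given in electronic energy, unless something else is named; a barrier is counted from the reactant at its lowest located minimum. The saddle point carries a 44.1 kcal/mol barrier in electronic energy above the reactant at its lowest located minimum at ωB97M-V/def2-TZVP//B3LYP-D3(BJ)/def2-SVP in the gas phase. The blind forecast of 38.0 kcal/mol for the barrier in electronic energy above the reactant at its lowest located minimum at ωB97M-V/def2-TZVP//B3LYP-D3(BJ)/def2-SVP in the gas phase lies 6.1 kcal/mol under the calculated value.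

B: What comes with the vibrations?

A: Zero-point energy is the vibrational energy a molecule keeps even in its lowest state. With that term the step shows a 40.5 kcal/mol barrier in electronic energy with zero-point energy above the reactant at its lowest located minimum at ωB97M-V/def2-TZVP//B3LYP-D3(BJ)/def2-SVP in the gas phase.

B: Enthalpy?

A: That kind of energy brings a 41.3 kcal/mol barrier in enthalpy above the reactant at its lowest located minimum at ωB97M-V/def2-TZVP//B3LYP-D3(BJ)/def2-SVP in the gas phase.

B: Free energy?

A: The harmonic treatment gives a 39.2 kcal/mol barrier in free energy (harmonic, 1 atm) above the reactant at its lowest located minimum at ωB97M-V/def2-TZVP//B3LYP-D3(BJ)/def2-SVP in the gas phase. The low-mode treatment gives a 39.5 kcal/mol barrier in free energy (low modes after Grimme, 1 atm) above the reactant at its lowest located minimum at ωB97M-V/def2-TZVP//B3LYP-D3(BJ)/def2-SVP in the gas phase.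

B: And the standard state?

A: The other standard state shows a 39.2 kcal/mol barrier in free energy (harmonic, 1 M) above the reactant at its lowest located minimum at ωB97M-V/def2-TZVP//B3LYP-D3(BJ)/def2-SVP in the gas phase. Its low-mode partner is a 39.5 kcal/mol barrier in free energy (low modes after Grimme, 1 M) above the reactant at its lowest located minimum at ωB97M-V/def2-TZVP//B3LYP-D3(BJ)/def2-SVP in the gas phase.

B: Same geometries, other levels?

A: The barrier in electronic energy above the reactant at its lowest located minimum in the gas phase, always with the saddle point and the minima on both sides as optimised at B3LYP-D3(BJ)/def2-SVP, comes to 45.8 kcal/mol at B3LYP-D3(BJ)/def2-SVP, 43.5 kcal/mol at B3LYP/6-31G(d), 43.8 kcal/mol at B3LYP-D3(BJ)/6-31G(d), 41.2 kcal/mol at B3LYP-D3(BJ)/def2-TZVP and 44.1 kcal/mol at ωB97M-V/def2-TZVP.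

B: Counted from the geometry's own level?

A: Going from B3LYP-D3(BJ)/def2-SVP to B3LYP/6-31G(d)//B3LYP-D3(BJ)/def2-SVP, in electronic energy in the gas phase, lowers the barrier, counted from the reactant at its lowest located minimum, by 2.3 kcal/mol. Next, going from B3LYP-D3(BJ)/def2-SVP to B3LYP-D3(BJ)/6-31G(d)//B3LYP-D3(BJ)/def2-SVP, in electronic energy in the gas phase, lowers the barrier, counted from the reactant at its lowest located minimum, by 2.0 kcal/mol. Finally, going from B3LYP-D3(BJ)/def2-SVP to B3LYP-D3(BJ)/def2-TZVP//B3LYP-D3(BJ)/def2-SVP, in electronic energy in the gas phase, lowers the barrier, counted from the reactant at its lowest located minimum, by 4.6 kcal/mol.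

B: Where does the step lead?

A: The step has a 31.4 kcal/mol reaction energy in electronic energy between the separate, relaxed molecules of the two sides at ωB97M-V/def2-TZVP//B3LYP-D3(BJ)/def2-SVP in the gas phase. The blind forecast of 15.0 kcal/mol for the reaction energy in electronic energy between the separate, relaxed molecules of the two sides at ωB97M-V/def2-TZVP//B3LYP-D3(BJ)/def2-SVP in the gas phase lies 16.4 kcal/mol under the calculated value.

B: And along the path itself?

A: The path carries a 29.3 kcal/mol reaction energy in electronic energy between the minima at the two ends of the path at ωB97M-V/def2-TZVP//B3LYP-D3(BJ)/def2-SVP in the gas phase. The same path carries a 38.2 kcal/mol reaction energy in electronic energy between the minima at the two ends of the path at B3LYP-D3(BJ)/def2-SVP in the gas phase.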